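`[Pd+:2]<-1([c:3]2cccc(c2[C@@H]2SCC(N2c2nc(ccn2)C)=O)Cl)(<-[P:5](C)(C)C)(<-[CH:4](=[CH2:6]1)C#N)<-[P:1](C)(C)C`

Start with the organic partner, an aryl ring bound to palladium through C3. The ring carbon next to C3 carries a thiazolidinone ring, whose nitrogen bears a methylpyrimidine, and the carbon beyond that one carries a chlorine. Also on the metal sits acrylonitrile, held through C4 and C6, with the nitrile on C4. Here is the whole step: `[Pd+:2]<-1([c:3]2cccc(c2[C@@H]2SCC(N2c2nc(ccn2)C)=O)Cl)(<-[P:5](C)(C)C)(<-[CH:4](=[CH2:6]1)C#N)<-[P:1](C)(C)C>>[Pd+:2]<-12(<-[P:5](C)(C)C)(<-[c:3]3([cH]1ccc(Cl)c3[C@H]1N(C(=O)CS1)c1nccc(C)n1)[CH2:6][C@H:4]2C#N)<-[P:1](C)(C)C`

Arrows mark ligand atoms that lend electrons to the metal, and arrows from neighbouring carbons stand together for one side-on hold. What else sits on the metal? At the start Pd2 carries two trimethylphosphine ligands. The complex holds a single positive charge overall, and no counterion was included. The drawing shows an insertion of an alkene into a bond between cationic palladium and an aryl carbon. Which bonds change? In the drawing C3-C6 forms while Pd2-C6 breaks and Pd2-C3 loosens. Energies and coordinates come from OrbMol v2, which is a neural network potential. On Pd2, C3 lies opposite P5 at the start and C4 opposite P1 at the end; rearranged forms were not computed. At the start the alkene already lies in the plane of the other ligands, and the cost of turning it from an upright form is not counted. And what holds the metal at the end? At the end the ring that moved is held side-on by Pd2, through C3 and a neighbouring carbon, drawn as two arrows.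

The forecaster had the structures, the type of step, the method and a remark on the start, and no number. The forecaster saw small, strong phosphine donors lying cis to each other, which made C3 and the alkene neighbours, and it judged that the in-plane alkene needed little reorganisation for a simple insertion with no ligand loss. The positive charge made the metal electrophilic, but the nitrile drew electron density from the alkene and weakened its donation. The migrating aryl would therefore attack the unsubstituted terminus C6, leaving the metal on C4 as an alkyl stabilised by the nitrile. The forecaster pictured the loaded aryl ring standing roughly perpendicular to the coordination plane, with its π face able to reach C6, and it thought that this load destabilised the start a little, so that migration would relieve strain. P5, lying opposite C3, already loosened the metal's hold on that carbon, and together these points suggested a moderate barrier for a cationic bisphosphine system. It took the saddle point to be fairly typical, with the metal stretched only modestly from C3 because contact with the ipso carbon persisted. The product traded a π bond for a carbon-carbon σ bond and won back part of the lost coordination through the arene's ipso and ortho carbons, which made the step solidly but not greatly exothermic.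

What did the calculation find? Follow the forming bond first. C3-C6 passes from 2.66 Å in the reactant form to 2.08 Å at the saddle point and to 1.53 Å in the product form. The guess of 2.05 Å for C3-C6 at the saddle point proved 0.03 Å too short. Now watch the metal. Pd2-C3 is 2.07 Å in the reactant form and 2.16 Å at the saddle point. On Pd2-C3 in the transition structure the forecaster said 2.13 Å, which is 0.03 Å too short. Pd2-C6 measures 2.35 Å at the transition state, against 2.43 Å in the reactant form and 2.74 Å in the product form. Pd2-C4 runs from 2.14 Å in the transition structure to 2.08 Å in the product form. And the alkene? In the reactant form C4-C6 is 1.35 Å, at the saddle point 1.42 Å, in the product form 1.53 Å. What do the phosphines do? In the reactant form Pd2-P5 is 2.41 Å, at the saddle point 2.33 Å, in the product form 2.26 Å. At the saddle point Pd2-P1 comes to 2.34 Å; it is 2.29 Å in the reactant form and 2.40 Å in the product form. The angle P5-Pd2-P1 is 95° in the reactant form, 97° in the transition state and 97° in the product form. OrbMol v2 was fitted to ωB97M-V/def2-TZVPD; a small network taught at that level on similar steps corrected its electronic energies. Now for the energies. The measure is gas-phase electronic energy, from the starting minimum. The path passes a saddle point 5.7 kcal/mol above the start. A single starting conformer underlies the barrier. The guess for the barrier, 16.0 kcal/mol, was 10.3 kcal/mol too high. The step ends 22.0 kcal/mol below its start. That leaves a barrier that comes to 27.7 kcal/mol for the way back. For end minus start the forecast was -14.0 kcal/mol, 8.0 kcal/mol too high.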